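`CC(C)[C:7]#[N+:8][O-:5].C[C:1](CO)=[CH2:9]`

Two bonds have to be made in this case, C7-C1 and O5-C9, and none of the drawn bonds is given up altogether. The partners are `CC(C)[C:7]#[N+:8][O-:5]`, in which C7 carries an isopropyl group and is triply bonded to N8, with N8 bearing the formal positive charge and O5 the negative one, and `C[C:1](CO)=[CH2:9]`, an alkene whose C1 carries a methyl and a hydroxymethyl group while C9 is an unsubstituted methylene end. In the product `CC(C)[C:7]1=[N:8][O:5][CH2:9][C@:1]1(C)CO` C7 is joined to C1 and O5 to C9, so a ring of five atoms closes. In the drawn structures, C7-N8 drops to a double bond. C1-C9 drops to a single bond. C1 becomes a quaternary stereocentre, and the hydroxymethyl group stays outside the ring.

The structures leave several things open. How far along the path does the transition state lie? Do the bond changes take place in a single event, or is there a resting point between them? How long are the two new bonds in the middle of the change, and what does the climb cost?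

Two conventions are needed for what comes next. Throughout, by bond order is meant the Wiberg bond order in the IAO basis. As to energies, energies are given in electronic energy at B3LYP-D3(BJ)/def2-SVP in the gas phase, unless something else is named, and a barrier is counted from the complex of the two partners.

The shape of the path is taken up at the outset: along the path the bonds change in one stage. At the saddle point the reacting atoms form a ring of five atoms, and in the calculation the transition state lies at 36% of the stretch of the path in which the bonds change. On its character, judged by how far the bond changes have come, the transition state is early.

The cost of reaching this point is a barrier of 15.6 kcal/mol in electronic energy above the complex of the two partners at B3LYP-D3(BJ)/def2-SVP in the gas phase. A single-point treatment on the same geometry yields a barrier of 19.0 kcal/mol in electronic energy above the complex of the two partners at ωB97M-V/def2-TZVP//B3LYP-D3(BJ)/def2-SVP in the gas phase.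

Beyond the saddle point, the things to look at are the two contacts between the partners, one between carbon atoms and one between oxygen and carbon. For the carbon-carbon contact, C7-C1 is half changed at 49% of the stretch of the path in which the bonds change. For the oxygen-carbon contact, O5-C9 is half changed at 55% of that stretch. What the calculation shows here is limited to these two positions, and no sequence is read into them.

A point in the middle of the stretch shows both contacts side by side, with the energy that belongs to them: 51% into the stretch of the path in which the bonds change, the electronic energy at B3LYP-D3(BJ)/def2-SVP in the gas phase stands at 13.0 kcal/mol above the complex of the two partners; C7-C1 is 2.04 Å long (bond order 0.50), O5-C9 is 2.12 Å long (0.42).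

What remains to be examined is the product end of the path. There the question is what lengths and bond orders the two ring bonds have reached, and where the energy stands relative to the starting complex. Close to the end of the stretch the computed path has this: 97% into that stretch the energy stands at -24.4 kcal/mol; C7-C1 is 1.62 Å long (bond order 0.92), O5-C9 is 1.60 Å long (0.86).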